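Start with what you can read off the drawing, the groups that sit on or next to the reacting atoms: `C[CH:1]=[N+:9]=[N-:2].COC(=O)C1=CC(=O)[CH:6]=[CH:7]C1=O>>COC(=O)C1=CC(=O)[C@@H:6]2[C@@H:1](C)[N:9]=[N:2][C@@H:7]2C1=O`. As drawn, from left to right, this step is a 1,3-dipolar cycloaddition of a diazo compound to an alkene. What do you have on the left? Diazoethane: C1 carries a methyl group and one hydrogen, and it is doubly bonded to the central nitrogen N9, which is doubly bonded in turn to the terminal nitrogen N2. N9 bears the formal plus charge and N2 the formal minus charge. And the partner? It is a quinone, a six-membered ring with two ketone groups opposite each other, and a methyl ester group sits on one ring carbon. Its reacting atoms are C6 and C7, the two carbons of one ring double bond; each carries one hydrogen and each is bonded to a ketone carbon. Which side is which? The ketone carbon on C7 stands between C7 and the ring carbon that holds the ester group. The ketone carbon on C6 stands between C6 and a ring carbon with a hydrogen. Those two outer ring carbons, one with the ester group and one with the hydrogen, share the second ring double bond. Which bonds change? C1-C6 forms and N2-C7 forms. C1-N9 drops to a single bond, and C6-C7 drops to a single bond. What is new in the product? A five-membered ring of C1, N9, N2, C7 and C6, with a double bond between N9 and N2, shares C6 and C7 with the six-membered ring. C1 keeps its methyl group and its hydrogen, and C1, C6 and C7 are stereocentres as drawn.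

Barriers from the complex of the two partners, in electronic energy, in the gas phase, on geometries optimised at B3LYP-D3(BJ)/def2-SVP. From the separated molecules this step's barrier at B3LYP-D3(BJ)/def2-SVP reads 1.1 kcal/mol; they first bind to a complex 10.9 kcal/mol below them, and from that complex the barriers here are counted. The depth of the complex is no sharp number here: in a double-zeta basis close partners borrow each other's basis functions, and that lowers both the complex and the transition state by a few kcal/mol against the separated molecules. 12.0 kcal/mol at B3LYP-D3(BJ)/def2-SVP, 11.8 kcal/mol at B3LYP-D3(BJ)/def2-TZVP: this step's barrier moves by -0.2 kcal/mol between the two. For that change the class's median is +1.0 kcal/mol over 674 steps computed alike; eight of ten lie between +0.4 kcal/mol and +1.7 kcal/mol; this step lies under the lower end of that span. For a next step of this class computed alike: add the class's median to the barrier at B3LYP-D3(BJ)/def2-SVP and allow for 0.7 kcal/mol: in eight of ten or more of these steps the sum lay that near the barrier at B3LYP-D3(BJ)/def2-TZVP. For this step the sum did not come within the allowance: 13.0 kcal/mol, 1.2 kcal/mol from its barrier at B3LYP-D3(BJ)/def2-TZVP; taken as it is, the barrier at B3LYP-D3(BJ)/def2-SVP misses that at B3LYP-D3(BJ)/def2-TZVP by 0.2 kcal/mol; this step is one of the 674 steps counted.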